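Bonds to make and break, read off `C[C:1]#[N+:7][CH2-:9].[CH2:3]=[O:8]>>C[C:1]1=[N:7][CH2:9][O:8][CH2:3]1`: C1-C3 and C9-O8 form, and no bond breaks outright.

The step drawn here, read from left to right, is a 1,3-dipolar cycloaddition of a nitrile ylide to a carbonyl group.

The ylide is a three-atom chain of C1, N7 and C9, with a methyl group on C1. N7 bears a formal positive charge, and C9, a methylene end, bears a formal negative charge. Its partner is formaldehyde, where C3 is a methylene carbon doubly bonded to O8.

The product is one neutral molecule, a ring of five atoms containing one oxygen and one nitrogen. C1-C3 joins the methyl-bearing carbon of the ylide to the carbon of formaldehyde, while C9-O8 joins the methylene end of the ylide to the oxygen. C3-O8 drops to a single bond. The carbon-nitrogen triple bond of the ylide is drawn as a double bond in the ring, and both formal charges are gone.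

A reaction energy here is the product side's energy less the reactant side's, taken between the separate, relaxed molecules of the two sides; geometries, harmonic frequencies and energies are all computed at B3LYP-D3(BJ)/def2-SVP in the gas phase; throughout this class two molecules become one; each species counts as an ideal gas at 1 atm, 298.15 K. This step's reaction energy is -61.4 kcal/mol in electronic energy and -43.0 kcal/mol in free energy: a correction of +18.4 kcal/mol. The entropy term alone comes to +13.6 kcal/mol: the product is one molecule where two moved and turned freely, and that motion is now vibration; zero-point energy and thermal enthalpy make up the other +4.8 kcal/mol of the correction. Taking every class together, over 22,021 computed steps in which two molecules become one, none larger than 28 non-hydrogen atoms, the corrections have their median at +18.1 kcal/mol; +16.1 kcal/mol to +19.7 kcal/mol holds four in five; where no class is known, add 18.1 kcal/mol to the electronic reaction energy and keep a margin of 2.0 kcal/mol. That margin comes from the classes counted, most of them cycloadditions, and does not hold for every class: many steps that join two molecules add only about 15 kcal/mol. In this class by itself 51 steps are counted: a median correction of +19.9 kcal/mol, with four in five from +18.4 kcal/mol to +20.6 kcal/mol; this step lies at the lower end of that range. For a further step of the class: add 19.9 kcal/mol to its electronic reaction energy to obtain the one in free energy; margin 1.5 kcal/mol, that range's farthest reach from its median; it is the correction's spread that the margin measures: how accurate the reaction energy is at this level is another matter. For this step the count of molecules alone leads to -43.3 kcal/mol, the calculation to -43.0 kcal/mol: a gap of 0.3 kcal/mol, inside the count's margin of 2.0 kcal/mol. Worked with the class's median, -61.4 kcal/mol plus 19.9 kcal/mol comes to -41.5 kcal/mol, 1.5 kcal/mol from the computed -43.0 kcal/mol, inside the class's margin of 1.5 kcal/mol; of the two the rule by the count of molecules lands nearer.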